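Student: How high is the barrier when `CCCC(C)(N)OC` splits into `C=C(C)N` and `CCOC` in one step, and what does the saddle point look like?

Tutor: Let us begin with what a forecaster thought who saw only the structures. The forecaster pictured a ring of four atoms at the transition state and expected such an arrangement to be costly for a thermal closed-shell process. The forecaster reasoned that the amino group would decide the price. It reasoned that positive character should develop on the carbon that gives up the methoxy oxygen, and that the nitrogen lone pair would spread into that carbon. The forecaster therefore expected a barrier lowered by the amino group from what an unassisted shift of this kind would cost. On the geometry, the forecaster argued that the carbon receiving the oxygen has no group to assist the displacement, so the carbon-carbon bond should be stretched a long distance before the oxygen could bind. The forecaster thought the breaking carbon-oxygen bond would be stretched less, since the iminium-like carbon should keep the oxygen closer. Weighing both, the forecaster judged that the geometry would lie between the two sides and expected a central transition state.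

Now read the drawing yourself: `C[O:9][C:4](C)(N)[CH2:7][CH2:5]C>>C[C:4](N)=[CH2:7].C[O:9][CH2:5]C`. In the reactant, C4 bears the methoxy oxygen O9, a methyl group, an amino group and the methylene carbon C7, and C7 is bonded to C5. In the products, O9 sits on C5 in the ether, and C4 and C7 share a double bond in the other fragment. So C5-O9 forms, C5-C7 breaks, O9-C4 breaks, and C4-C7 rises to a double bond. The four atoms C4, C7, C5 and O9 make up the ring of the transition state.

What are the distances in that ring? The calculation gives 2.13 Å for C5-O9 and 2.29 Å for C5-C7 and 2.21 Å for O9-C4 at the transition state.

To ask how much bonding remains at those distances we need a convention: bond orders are Wiberg bond orders in the IAO basis and charges are IAO charges, at B3LYP-D3(BJ)/def2-SVP on the data set's geometries. The calculation gives a C5-O9 bond order of 0.40 at the transition state and a C4-C7 bond order of 1.39. For the two breaking bonds, the bond order of C5-C7 at the transition state, 0.43, is larger than that of O9-C4, 0.21. As shares of each bond's change: C5-O9 has made 41% of its change in bond order at the transition state, C5-C7 has made 58% of its change in bond order, and O9-C4 has made 77% of its change in bond order. Set against the forming bond, at the transition state, C5-C7 is further along than C5-O9, and O9-C4 is further along than C5-O9 at the transition state. Over the ring, on average the three forming and breaking bonds stand at 59% of their change in bond order at the transition state, and the calculation gives a synchronicity of 0.84 at the transition state.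

The forecaster spoke of charge building up, so look at the charges next. The calculation puts a charge of 0.26 e on C4 at the transition state and a charge of -0.57 e on O9. The two remaining ring carbons carry a charge of -0.38 e on C7 and a charge of -0.10 e on C5.

Now to your question on the height. A word on the energies: barriers are counted from the reactant as the data set optimised it on its own; unless something else is named they are given in electronic energy, in the gas phase, at B3LYP-D3/TZVP. Bond orders and charges are ours, at B3LYP-D3(BJ)/def2-SVP on the geometries of the RGD1 data set; the energies are that set's own, at B3LYP-D3/TZVP; the set assigned the saddle point to this reaction with a trained classifier, and it reports no path followed from it at a DFT level. For the forward step the calculation gives a barrier of 95.0 kcal/mol in electronic energy at B3LYP-D3/TZVP in the gas phase (above the reactant as the data set optimised it on its own). Between the two sides it gives a 19.5 kcal/mol reaction energy in electronic energy at B3LYP-D3/TZVP in the gas phase (between the molecules of the two sides, each as the data set optimised it on its own). For the way back it gives a reverse barrier in electronic energy at B3LYP-D3/TZVP in the gas phase (above the separate products, each as the data set optimised it on its own) that comes to 75.5 kcal/mol.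

That leaves the verdicts, item by item. On the carbon-carbon distance: the blind forecast of 2.20 Å for C5-C7 at the transition state came out 0.09 Å too short, which counts as a hit. On the carbon-oxygen distance: the forecast of 1.90 Å for O9-C4 came out 0.31 Å too short. On the place of the saddle point between the two sides: the blind forecast that the transition state would be central holds: this is a central transition state. On the height: the blind forecast of 51.0 kcal/mol for the barrier in electronic energy at B3LYP-D3/TZVP in the gas phase (above the reactant as the data set optimised it on its own) came out 44.0 kcal/mol too low.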